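`CC(C)[C:5](C)([CH3:7])[O:3][CH:8]=[O:1]>>CC(C)[C:5](C)=[CH2:7].[O:3]=[CH:8][OH:1]`

`C[C:5](c1ccc(F)cc1)([CH3:7])[O:3][CH:8]=[O:1]>>C[C:5](c1ccc(F)cc1)=[CH2:7].[O:3]=[CH:8][OH:1]`

The pair shown is made of two reactions of a single class: each time, from left to right as drawn, an ester pyrolysis (syn elimination of an acid from a carboxylic or carbonic ester).

One group is exchanged between the two structures: where the isopropyl member has an isopropyl group on C5, the 4-fluorophenyl member has a 4-fluorophenyl group. On the left-hand side of each reaction stands one molecule, a formate ester in which C5 is bonded to O3 of the formate unit and to the methyl carbon C7, which carries H7. On the right-hand side stand two molecules: an alkene containing C5 and C7, and formic acid containing O3, C8, O1 and H7. The same bonds change in both reactions. The right-hand side has the new bond H7-O1, and H7-C7 and C5-O3 are gone from it. C7-C5 rises to a double bond, O3-C8 rises to a double bond, and C8-O1 drops to a single bond. The changed group sits directly on C5, an atom whose bonds change. On the left-hand side C5 is the carbon that bears O3; on the right-hand side it is the alkene carbon joined to C7 by the double bond, and the group belongs to the alkene.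

A difference of 1.0 kcal/mol or less is too close to call; above that, the lower reaction energy is the more negative or less positive one; the same structures, those optimised at B3LYP-D3(BJ)/def2-SVP, are used at both levels; one definition serves both members: right-hand side less left-hand side, taken between the separate, relaxed molecules of the two sides; gas phase and electronic energy are common to the four reaction energies.

At M06-2X/def2-TZVP, 18.7 kcal/mol is computed as the reaction energy of the isopropyl member, 16.2 kcal/mol as that of the 4-fluorophenyl member; the difference comes to 2.5 kcal/mol, and the lower value belongs to the 4-fluorophenyl member.

The isopropyl member's reaction energy at ωB97M-V/def2-TZVP amounts to 18.4 kcal/mol, the 4-fluorophenyl member's to 16.7 kcal/mol; the 4-fluorophenyl member's reaction energy is the lower of the two, by 1.7 kcal/mol.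

The difference, the 4-fluorophenyl member's reaction energy less the isopropyl member's, is what a formal exchange would cost or give: the 4-fluorophenyl member's reaction forwards together with the isopropyl member's backwards.

The shifts from M06-2X/def2-TZVP to ωB97M-V/def2-TZVP are -0.3 kcal/mol (the isopropyl member) and +0.5 kcal/mol (the 4-fluorophenyl member); the difference reads -2.5 kcal/mol at M06-2X/def2-TZVP and -1.7 kcal/mol at ωB97M-V/def2-TZVP and so changes by 0.8 kcal/mol.

From 216 reactions of this class 202 pairs were formed and counted: by size, reaction energies shift by 0.3 kcal/mol in the median and differences change by 0.3 kcal/mol; eight in ten differences change by no more than 0.8 kcal/mol; 122 pairs can be ranked at M06-2X/def2-TZVP, and at ωB97M-V/def2-TZVP the ranking is unchanged in 110, reversed in none and lost, as too close, in 12; this pair is one of the pairs counted for the class.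

Given a further pair from this class, take the difference at ωB97M-V/def2-TZVP to be its value at M06-2X/def2-TZVP: within 0.8 kcal/mol of that value eight times out of ten; in 110 of the 122 ranked pairs the lower member stays the same; here the difference is no steadier than a single reaction energy, whose median shift is 0.3 kcal/mol against 0.3 kcal/mol; the 0.8 kcal/mol reflects how the differences scatter, not how accurate either level is.

In this pair the difference changes by 0.8 kcal/mol, within the rule's 0.8 kcal/mol; the ranking is the same both times: the 4-fluorophenyl member lies lower at M06-2X/def2-TZVP and at ωB97M-V/def2-TZVP.

How often such an estimate holds was counted on some computed cases of the class; for further cases it may hold less often.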